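`C[Si](C)(C)O[C:6]([CH2:7][SiH:8](C)C)=[O:4]`

At the reactant end of the path, Si8 is bonded to C7, and the carbonyl oxygen O4 is bonded only to C6. The whole step, with labels on the reacting atoms, is `C[Si](C)(C)O[C:6]([CH2:7][SiH:8](C)C)=[O:4]>>C[Si](C)(C)O[C:6](=[CH2:7])[O:4][SiH:8](C)C`. C6 is the carbonyl carbon. It carries O4 as its double-bonded oxygen, C7 as a methylene carbon, and a second oxygen that holds the trimethylsilyl group. Si8 is the silicon of a dimethylsilyl group: two methyl groups, one hydrogen, and the bond to C7. C7 carries two hydrogens on both sides of the drawing.

The step drawn here, read from left to right, is a 1,3-shift of a silyl group from carbon to oxygen.

Comparing the two sides of the drawing gives the bond work. Si8-O4 forms and Si8-C7 breaks. C7-C6 rises to a double bond. C6-O4 drops to a single bond. On the right-hand side C7 is a methylene end, C6 still carries two oxygens, and O4 links C6 to Si8. The trimethylsilyl group stays on its own oxygen on both sides, and the hydrogen stays on Si8. So Si8 changes partner from C7 to O4 within one molecule, and C6 stands between those two atoms. The energy cost of that change of partner and the place of the top on the path are open, and the calculation speaks to both.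

The path runs in one stage. For the energies, unless something else is named, an energy here is an electronic energy at B3LYP-D3(BJ)/def2-SVP in the gas phase, and a barrier is counted from the minimum at the reactant end of the path. For the bonds, the bond orders are of Wiberg's kind, in the IAO basis and the charges are IAO charges.

On the climb, take the two bonds at Si8: at 25% of the stretch of the path in which the bonds change the electronic energy at B3LYP-D3(BJ)/def2-SVP in the gas phase is 26.9 kcal/mol above the minimum at the reactant end of the path, with Si8-O4 at 2.18 Å (bond order 0.18), Si8-C7 at 2.05 Å (0.73).

How high does the path go? The calculation finds a barrier of 38.3 kcal/mol in electronic energy above the minimum at the reactant end of the path at B3LYP-D3(BJ)/def2-SVP in the gas phase. Beside it stands a barrier of 34.5 kcal/mol in electronic energy above the minimum at the reactant end of the path at ωB97M-V/def2-TZVP//B3LYP-D3(BJ)/def2-SVP in the gas phase.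

Where does that top lie? The transition state lies at 56% of the stretch of the path in which the bonds change.

What do Si8-O4 and Si8-C7 look like at that top? At 56% of the stretch of the path in which the bonds change the electronic energy at B3LYP-D3(BJ)/def2-SVP in the gas phase is 38.3 kcal/mol above the minimum at the reactant end of the path, with Si8-O4 at 1.93 Å (bond order 0.43), Si8-C7 at 2.32 Å (0.37).

The point at 56% of that stretch is not the path's end: its energy stands 31.9 kcal/mol above the minimum at the product end of the path. The step has a reaction energy of 6.4 kcal/mol in electronic energy between the minima at the two ends of the path at B3LYP-D3(BJ)/def2-SVP in the gas phase.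

Is this transition state early, central or late? Judged by how far the bond changes have come at the transition state, 56% on average (under 40% early, over 60% late), the transition state is central; the per cent of the stretch says where it lies on the way, which is another measure.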